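Student: If somebody sees only the drawn structures of this addition, what do they forecast for the barrier and the saddle point, and what does the calculation then give?

Let us begin with what the forecaster could see, and what not. It had the two reactants, `[CH2:7]=[CH2:4]` and `O=[CH:5]NO`, and the single product `O=[C:5](NO)[CH2:4][CH3:7]`. It was told which bonds change and that the reacting atoms make a ring of four atoms at the transition state. It saw no energy, no length, no bond order and no charge from the calculation.

You can read the changes off the drawings yourself. In the reactant H5 sits on the formyl carbon C5, which also carries the oxygen and the nitrogen of the hydroxylamine part. Between reactant and product C5-H5 breaks, C4-C5 forms and C7-H5 forms. The bond C4-C7 is drawn double in ethene and drops to a single bond in the product. The four atoms C5, H5, C7 and C4 are the ring.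

Now the reasoning toward the barrier. The forecaster argued that a four-centre addition of a sigma bond to a plain alkene has an unfavourable orbital arrangement and no polar help. It reasoned that ethene bears no activating group. The forecaster thought that donation from the neighbouring nitrogen makes the bond from C5 to H5 strong, and that C5 would be poorly stabilised once H5 leaves. From this it expected a very high barrier.

For the geometry, the forecaster pictured the hydrogen as the more advanced partner. It expected C5-H5 to be clearly stretched, with H5 bridging toward C7. The carbon-carbon contact C4-C5 should, in the forecaster's view, remain long at the saddle point. The forecaster judged the hydrogen to be partly handed over and the carbon-carbon bond partly made, and it concluded that the transition state would be central.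

The energies are electronic energies at B3LYP-D3/TZVP in the gas phase, each side as the set optimised it, each molecule on its own: the energies and the saddle point come from the RGD1 data set, which assigned the saddle point to this reaction with a trained classifier and reports no path followed from it at a DFT level. Ours are the bond orders (Wiberg, IAO basis) and the IAO charges, at B3LYP-D3(BJ)/def2-SVP on the set's geometries.

We take the geometry of the four-membered ring before the energies. For the carbon-carbon contact the optimised saddle point has a C4-C5 distance of 1.77 Å at the transition state. On that distance, the forecast of 2.10 Å for C4-C5 came out 0.33 Å too long. The bond from the formyl carbon to its hydrogen comes next, where the calculation finds a C5-H5 distance of 1.27 Å. The forecast of 1.50 Å for C5-H5 came out 0.23 Å too long. The remaining side of the ring that involves H5 shows a C7-H5 distance of 1.62 Å.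

Lengths are one view of the ring, bond orders another. In the bond orders we find C4-C5 with a bond order of 0.62 and C5-H5 with a bond order of 0.56. Beside them stand C7-H5 with a bond order of 0.27 and C4-C7 with a bond order of 1.22. As shares of each bond's change between reactant and product: C4-C5 has made 64% of its change in bond order, and C5-H5 has made 37% of its change in bond order. For the new bond to hydrogen, C7-H5 has made 28% of its change in bond order. Comparing the two carbon centres' bonds, at the transition state, C5-H5 is less advanced than C4-C5, and C4-C5 is further along than C7-H5 at the transition state. So the forecaster's guess that the hydrogen would be the more advanced partner does not hold. On average the three forming and breaking bonds stand at 43% of their change in bond order at the transition state. As to where the saddle point lies between the two sides, the blind forecast that the transition state would be central holds: the transition state is central.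

That leaves the energies. For the two sides set against each other, the data set has a reaction energy that comes to -30.7 kcal/mol. For the back reaction there is a reverse barrier above the product that comes to 101.0 kcal/mol. In the forward direction the saddle point stands for a barrier of 70.4 kcal/mol above the separate reactants. Here the blind forecast of 84.0 kcal/mol for the barrier came out 13.6 kcal/mol too high.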